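What sits on the reacting atoms here? You can read it off the drawing: `CCC[C:7]#[N+:4][S-:2].c1csc([C:8]#[CH:1])c1>>CCC[c:7]1[n:4][s:2][cH:1][c:8]1-c1cccs1`. The step drawn here, read from left to right, is a 1,3-dipolar cycloaddition of a nitrile sulfide to an alkyne. Take `CCC[C:7]#[N+:4][S-:2]` to begin with. A propyl group sits on C7, and C7 is joined by a triple bond to N4, which carries the formal positive charge. S2, bonded to N4, carries the formal negative charge and has no other substituent. And what do you find on the alkyne, `[CH:1]#[C:8]c1cccs1`? C8 carries a thienyl group, bonded through the ring carbon next to the ring sulfur, and the terminal carbon C1 carries one hydrogen. Which bonds change? Two bonds form: C7-C8 joins the carbon bearing the propyl group to the carbon bearing the thienyl group, and S2-C1 joins the sulfur to the carbon bearing the hydrogen. C7-N4 and C8-C1, both drawn triple in the reactants, are ring bonds in `CCC[c:7]1[n:4][s:2][cH:1][c:8]1-c1cccs1`, where the formal charges on N4 and S2 are gone. What ring is that? It is an isothiazole, five-membered, running C7, N4, S2, C1, C8. Each barrier stands above the separated molecules; nothing was optimised in a solvent model: the gas-phase geometries are kept, and the energy in such a model is computed on them as they are; the level is B3LYP-D3(BJ)/def2-SVP throughout, and the kind of energy is electronic. This step's barrier is 5.4 kcal/mol in the gas phase and 10.0 kcal/mol in a conductor-like polarizable continuum model of acetonitrile: the change of medium shifts the barrier by +4.6 kcal/mol. Across the 413 steps counted in this class, this change of medium moves the barrier by +2.5 kcal/mol in the median; +1.9 kcal/mol to +3.8 kcal/mol covers eight of ten steps; this step belongs to those counted and lies above that span. Where a further step of this class comes in, its barrier in the gas phase plus 2.5 kcal/mol stands for the one in the conductor-like model of acetonitrile, plus or minus 1.3 kcal/mol (so far does the span reach from its median); that margin is on the change of medium alone; with 1.3 kcal/mol of margin on 2.5 kcal/mol, eight cases of ten share the sign of the shift, while its size runs from +1.9 kcal/mol to +3.8 kcal/mol. Taking this step as the case, 5.4 kcal/mol plus 2.5 kcal/mol is 7.9 kcal/mol; the barrier computed in the conductor-like model of acetonitrile is 10.0 kcal/mol, a distance of 2.1 kcal/mol, outside the margin; the barrier in the gas phase, left as it is, lies 4.6 kcal/mol from the value computed in the conductor-like model of acetonitrile.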